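We start with the bonds that change, and we put the whole step on the board first: `[Rh+:2]<-1<-2<-3<-4(<-[c-]5(C)[c]4(C)[c]1(C)[c]2(C)[c]53C)([O:1]C(=[O:3])C)[N:6](OC)C(=O)c1[cH:5]sc(s1)=S>>[Rh+:2]<-1<-2<-3<-45(<-[c]6([c]1([c]4([c-]2([c]63C)C)C)C)C)([N:6](C(c1sc(=S)s[c:5]51)=O)OC)<-[O:1]=C([OH:3])C`. In the drawing Rh2-C5 and H5-O3 form while C5-H5 breaks. What happens here is a carbon-hydrogen cleavage at rhodium in which a bound carboxylate takes the hydrogen. Now we look at what the metal holds. In the starting complex Rh2 holds pentamethylcyclopentadienyl and acetate. Both energies and geometries were computed with a neural network potential named OrbMol v2. The acetate sits on the metal through O1, and its other oxygen, O3, hangs free as a carbonyl oxygen. N6 is a further contact on the metal: an amide nitrogen carrying a methoxy group. The amide carbon is attached to a ring that holds two sulfur atoms and a thione, and C5, with H5 on it, is the ring carbon next to that attachment point. The working atoms are C5, H5, O3 and Rh2, with O1 and N6 as the anchors. At the end the drawing has a new ring running through Rh2, N6, the amide carbon, its neighbour and C5, and acetic acid stays on the metal through O1.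

The drawing leaves some things open, and we write them down as questions. What charge does the whole complex carry? The charges drawn on the metal and on its ring cancel, and the complex is neutral. How far does C5 sit from the metal before the hydrogen moves? At the start C5 is within reach of Rh2, a contact that is not drawn. How far has the hydrogen travelled at the transition state, and does it go straight from C5 to O3?

We follow H5 first. At the start C5-H5 is 1.08 Å, at the saddle point 1.33 Å, and H5-O3 is 1.28 Å in the transition structure and 0.98 Å at the end. The angle C5-H5-O3 measures 171° in the transition structure. Then we turn to the metal and its contacts. Rh2-C5 measures 2.23 Å in the transition state, against 2.45 Å at the start and 2.04 Å at the end. Rh2-O1 is 2.07 Å at the start, 2.10 Å at the saddle point and 2.20 Å at the end. At the transition state the angle O1-Rh2-C5 comes to 97°, and the angle N6-Rh2-C5 moves from 78° at the transition state to 78° at the end.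

Now we go to the energies. OrbMol v2 aims to copy ωB97M-V/def2-TZVPD, and a small network trained at this level on similar steps corrected the electronic energies. Zero-point energy is missing from the electronic energies, and a hydrogen moves in this step. The zero is the first minimum, with gas-phase electronic energy. On that scale we read a climb of 10.7 kcal/mol to the saddle point. A single starting conformer stands behind the barrier. Which form sets the zero of the barrier? The barrier is counted from the form with a free carboxylate arm, not from the chelate. The step ends 4.7 kcal/mol below its start, and the profile holds a return barrier of 15.4 kcal/mol.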